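`[Rh+2:1]<-1<-2<-3<-4(<-[c]5(C)[c]4(C)[c-]1([c]2([c]53C)C)C)([O:6]C(C(C)(C)C)=[O:2])<-[n:5]1ccccc1-c1nn(CC(Nc2cn(nc2)-c2ccccc2)=O)c[cH:4]1`

I start with the groups around Rh1 in this step.

`[Rh+2:1]<-1<-2<-3<-4(<-[c]5(C)[c]4(C)[c-]1([c]2([c]53C)C)C)([O:6]C(C(C)(C)C)=[O:2])<-[n:5]1ccccc1-c1nn(CC(Nc2cn(nc2)-c2ccccc2)=O)c[cH:4]1>>[Rh+2:1]<-1<-2<-3<-45(<-[c]6([c-]4([c]3([c]2([c]61C)C)C)C)C)(<-[O:6]=C([OH:2])C(C)(C)C)<-[n:5]1c(cccc1)-c1nn(c[c:4]15)CC(=O)Nc1cnn(c1)-c1ccccc1`

In the starting complex Rh1 carries pentamethylcyclopentadienyl and pivalate. Both geometries and energies were taken from OrbMol v2 (a neural network potential). An arrow in the drawing shows a ligand atom that lends electrons to the metal, and neighbouring carbons with arrows are held side-on as one unit. I see O6 of the pivalate on the metal, and N5 of a pyridine ring too. That pyridine ring is joined to a pyrazole ring, and C4 is a ring carbon of that pyrazole. From a ring nitrogen of the pyrazole, an amide arm leads to a second pyrazole that carries a phenyl group. The drawing omits it, but at the start C4 is in contact with Rh1. As drawn, Rh1-C4 and H4-O2 form, and C4-H4 breaks. What happens here is a carbon-hydrogen cleavage at rhodium in which a bound carboxylate takes the hydrogen. The system holds one positive charge in all, and the counterion was left out. The barrier is counted from the form with one free carboxylate arm, not from the chelate.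

Given the structures, the kind of step and a remark on the starting form, and no number, the forecaster judged that the pentamethylcyclopentadienyl ring, a strong donor, made rhodium electron-rich, able to hold the incoming carbon well yet only moderately electrophilic. The forecaster saw N5 already bound, which placed C4 on rhodium in a pre-organised ring and left little reorganisation cost. C4 struck the forecaster as the most electron-rich carbon of the pyrazole, and its contact with the cationic metal looked like a real, stabilising, arenium-like hold, with C4-H4 already polarised. The free pivalate oxygen O2 seemed a strong internal base, helped by the tert-butyl group, and what remained looked like a proton shuttle from C4 to O2 over a low barrier. The saddle point was pictured as early to central, with the rhodium-carbon bond almost formed and the proton still nearer carbon than oxygen. The end, with a strong rhodium-aryl bond, a chelate and the acid held through its carbonyl oxygen, seemed only moderately downhill, as the gas-phase cation lost some charge stabilisation at the carboxylate.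

Now I open the calculation. OrbMol v2 imitates ωB97M-V/def2-TZVPD, and a small network trained at this level on like steps corrected the electronic energies. Zero-point energy is left out of the electronic energies, and a hydrogen moves in this step. The zero is the first minimum, in gas-phase electronic energy. I read a saddle point 10.0 kcal/mol above the start. The barrier rests on a single initial conformer. On the barrier the forecaster gave 7.0 kcal/mol, which is 3.0 kcal/mol too low. The second minimum sits 5.1 kcal/mol below the first. On the end minus the start the forecaster gave -5.0 kcal/mol, which is 0.1 kcal/mol too high. That leaves a barrier of 15.1 kcal/mol for the way back.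

Next I follow the bonds, carbon first. Rh1-C4 is 2.54 Å at the start, 2.19 Å in the transition state and 2.02 Å at the end. The guess of 2.17 Å for Rh1-C4 in the transition state lay 0.02 Å too short. At the start C4-H4 is 1.08 Å, at the saddle point 1.33 Å. The forecast of 1.33 Å for C4-H4 at the saddle point met the computed value. Then I follow the hydrogen to oxygen. H4-O2 is 1.32 Å at the saddle point and 0.98 Å at the end. The angle C4-H4-O2 is 171° in the transition structure. Last I walk around the metal. Rh1-O6 goes from 2.05 Å through 2.09 Å in the transition state to 2.16 Å. The angle N5-Rh1-C4 is 78° at the saddle point and 79° at the end. At the saddle point the angle O6-Rh1-C4 comes to 98°. The earlier and later steps of the cycle were not computed.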